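The nitro member: `C[C@]1([N+](=O)[O-])C[C@H:7]2[CH:9]=[N:8][C@@H:6]1[N:2]=[N:1]2>>C[C@]1([N+](=O)[O-])C[CH:7]=[CH:9][N:8]=[CH:6]1.[N:1]#[N:2]`. The methyl member: `CC1(C)C[C@@H:7]2[CH:9]=[N:8][C@H:6]1[N:2]=[N:1]2>>CC1(C)C[CH:7]=[CH:9][N:8]=[CH:6]1.[N:1]#[N:2]`. Taken from left to right as drawn, each of the two reactions is a retro-Diels-Alder loss of dinitrogen from the bridged adduct of an azine and an alkene or allene.

A single group separates the two structures: where the nitro member has a nitro group on a ring carbon, the methyl member has a second methyl group. On the left-hand side of each reaction stands one bridged bicycle, with C6 and C7 as its bridgehead atoms. Three bridges of two atoms each join them: N2 and N1, with N2 on C6 and N1 on C7; N8 and C9, with N8 on C6 and C9 on C7; and the substituted carbon and a ring methylene, with the substituted carbon on C6 and the methylene on C7. On the right-hand side stand two molecules: dinitrogen and a six-membered ring of C6, N8, C9, C7, the methylene and the substituted carbon. C7-N1 and N2-C6 break. N1-N2 rises to a triple bond, C7-C9 and C6-N8 each rise to a double bond, and N8-C9 drops to a single bond. The changed group stands on the substituted carbon on both sides: on no atom whose bonds change, but next to one, C6.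

Structures are not part of the comparison: reactants and products are those optimised at B3LYP-D3(BJ)/def2-SVP for both levels; what is compared throughout is the electronic reaction energy in the gas phase; two reaction energies within 1.0 kcal/mol of each other are too close to call; otherwise the more negative one is named as the lower; right-hand side less left-hand side, taken between the separate, relaxed molecules of the two sides: that is either member's reaction energy. The reaction energies at B3LYP-D3(BJ)/def2-SVP are -31.4 kcal/mol (the nitro member) and -30.3 kcal/mol (the methyl member); the nitro member's reaction energy is the lower of the two, by 1.1 kcal/mol. At B3LYP-D3(BJ)/def2-TZVP, -37.4 kcal/mol is computed as the reaction energy of the nitro member, -36.4 kcal/mol as that of the methyl member: a difference of 1.0 kcal/mol, too close to call. The methyl member's reaction energy less the nitro member's equals the energy of an exchange on paper, in which the methyl member's reaction runs forwards and the nitro member's backwards. The nitro member's reaction energy shifts by -6.0 kcal/mol between B3LYP-D3(BJ)/def2-SVP and B3LYP-D3(BJ)/def2-TZVP; the methyl member's shifts by -6.1 kcal/mol; the difference between the two changes by 0.1 kcal/mol, from +1.1 kcal/mol to +1.0 kcal/mol. In this class, where 416 pairs of 385 reactions are counted, the median shift of a reaction energy is 5.7 kcal/mol in size, the median change of a difference 0.2 kcal/mol; eight in ten differences change by 0.5 kcal/mol or less; of 191 pairs with a lower member at B3LYP-D3(BJ)/def2-SVP, that member is still the lower at B3LYP-D3(BJ)/def2-TZVP in 182, the other one in none, and the call is too close in 9; this pair is one of the pairs counted for the class. Given a further pair from this class, the difference at B3LYP-D3(BJ)/def2-TZVP can be put equal to the one at B3LYP-D3(BJ)/def2-SVP, a rule that is off by 0.5 kcal/mol or less eight times out of ten; in 182 of the 191 ranked pairs the lower member stays the same; for a single reaction energy the median shift is 5.7 kcal/mol: at least twice a difference's 0.2 kcal/mol; the counts compare one setting with the other and give no verdict on either level. This pair: a change of 0.1 kcal/mol in the difference, within the 0.5 kcal/mol that covers eight pairs in ten; and a ranking is possible at B3LYP-D3(BJ)/def2-SVP (the nitro member lower) but not at B3LYP-D3(BJ)/def2-TZVP.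

How often such an estimate holds was counted on some computed cases of the class; for further cases it may hold less often.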